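Which atoms change partners in this step, and what sits on them?

Look at the groups on the reacting atoms in the step as drawn, `C/[CH:3]=[CH:5]\OC(F)(F)F.CC(C)[C:7](=[O:10])[O:9][OH:2]>>C[C@@H:3]1[C@H:5](OC(F)(F)F)[O:2]1.CC(C)[C:7]([OH:10])=[O:9]`.

The step drawn here, read from left to right, is an epoxidation of an alkene by a peracid (the Prilezhaev reaction).

The alkene `C/[CH:3]=[CH:5]\OC(F)(F)F` has its double bond between C3 and C5. C3 carries a methyl group and one hydrogen. C5 carries one hydrogen and the oxygen of a trifluoromethoxy group, and as drawn the methyl group and that oxygen stand on the same side of the double bond. The peracid `CC(C)[C:7](=[O:10])[O:9][OH:2]` is built on C7, which bears an isopropyl group, a double bond to O10 and a single bond to O9. O9 is joined to O2, and O2 carries H2.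

Two molecules stand on the product side. C3-O2 and C5-O2 are the new bonds of the epoxide `C[C@H:3]1[O:2][C@H:5]1OC(F)(F)F`, a three-membered ring closed by O2 on C3 and C5, and C3-C5 drops to a single bond. The drawing gives C3 and C5 each a defined configuration. O2-O9 breaks, and the peracid's remainder is the carboxylic acid `CC(C)[C:7](=[O:9])[OH:10]`. H2 passes from O2 to O10: O2-H2 breaks and H2-O10 forms. In that acid, C7-O10 drops to a single bond and O9-C7 rises to a double bond. The isopropyl group on C7 is the acid's only carbon substituent.

Each reaction energy is taken between the separate, relaxed molecules of the two sides; the comparison is of electronic energies in the gas phase; the geometries come from B3LYP-D3(BJ)/def2-SVP and stay the same at both levels.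

This step's reaction energy reads -50.8 kcal/mol at B3LYP-D3(BJ)/def2-SVP and -52.8 kcal/mol at ωB97M-V/def2-TZVP: a shift of -2.0 kcal/mol.

For this class (503 counted steps), the median shift is -2.0 kcal/mol, with eight of ten between -2.8 kcal/mol and -1.4 kcal/mol; this step is among those counted and lies inside that span.

For a further step of this class, its reaction energy at B3LYP-D3(BJ)/def2-SVP less 2.0 kcal/mol stands for the one at ωB97M-V/def2-TZVP, give or take 0.8 kcal/mol, as far as that span reaches from the median; the margin tells how well the one level can stand in for the other in this class, not how accurate either is.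

On this step -50.8 kcal/mol less 2.0 kcal/mol gives -52.8 kcal/mol, which is the value computed at ωB97M-V/def2-TZVP to the tenth.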